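Question: for the rearrangement `[H]/N=[C:6](\C)[C@H:9](O)[C:4](N)=[O:7]>>[H]/N=[C:6](\C)[O:7]/[C:4](N)=[CH:9]/O`, describe the bond changes, the transition state and the energy profile.

How does the imine carbon C6 exchange its bond to carbon C9 for a bond to the amide oxygen O7 within one molecule?

Read the reactant `[H]/N=[C:6](\C)[C@H:9](O)[C:4](N)=[O:7]`. C6 is the imine carbon and bears a methyl group. It is bonded to C9, which bears a hydroxyl group and a hydrogen. C9 is in turn bonded to the amide carbon C4, which bears an amino group and is doubly bonded to O7. In the product `[H]/N=[C:6](\C)[O:7]/[C:4](N)=[CH:9]/O`, C6 stands on O7, and C4 and C9 share a double bond. Two bonds are therefore made or lost: C6-O7 forms and C9-C6 breaks. Two others adjust between them: C9-C4 rises to a double bond and C4-O7 drops to a single bond. The four reacting atoms C6, C9, C4 and O7 make up a ring of four atoms at the transition state.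

How long are the forming and the breaking bond in that ring? The calculation gives lengths of 1.71 Å for C6-O7 and 2.05 Å for C9-C6 at the transition state.

How much of each change is present at that geometry? On the terms used, the bond orders are of Wiberg's kind, in the IAO basis and the charges are IAO charges, at B3LYP-D3(BJ)/def2-SVP on the data set's geometries. For the new bond, C6-O7 has made 50% of its change in bond order at the transition state; for the old one, C9-C6 has made 58% of its change in bond order. Does the geometry look like the reactant or like the product? By the calculation, on average the two forming and breaking bonds stand at 54% of their change in bond order at the transition state, and the saddle point is central.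

What of the two bonds that only change their order? The calculation finds C9-C4 with a bond order of 1.18 at the transition state and C4-O7 with a bond order of 1.31.

How is charge spread over the atoms that exchange partners? The calculation puts C6 with a charge of 0.31 e, C9 with a charge of -0.14 e and O7 with a charge of -0.39 e.

Now the energies. As a convention, what follows is electronic energy at B3LYP-D3/TZVP in the gas phase wherever nothing else is named, with each barrier counted from the reactant as the data set optimised it on its own. The energies are the RGD1 data set's own, at B3LYP-D3/TZVP; the set assigned the saddle point to this reaction with a trained classifier and reports no path followed from it at a DFT level; bond orders and charges are ours, at B3LYP-D3(BJ)/def2-SVP on the data set's geometries.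

How high is the climb to the four-membered ring? The calculation gives a barrier of 76.4 kcal/mol in electronic energy at B3LYP-D3/TZVP in the gas phase (above the reactant as the data set optimised it on its own). How do the two sides compare? The calculation gives a reaction energy of 32.3 kcal/mol in electronic energy at B3LYP-D3/TZVP in the gas phase (between the molecules of the two sides, each as the data set optimised it on its own). For the way back, the calculation gives a 44.1 kcal/mol reverse barrier in electronic energy at B3LYP-D3/TZVP in the gas phase (above the product as the data set optimised it on its own).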